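Which groups sit on or next to the reacting atoms in `CCOC(=O)/[C:9]([CH:7]=[CH2:5])=[CH:4]/[CH:2]=[C:6]=O>>CCOC(=O)[C:9]1=[CH:7][CH2:5][C:6](=O)[CH:2]=[CH:4]1`? C5 is the methylene end of a vinyl group, and the other carbon of that group, C7, is joined to C9. C6 is the ketene carbon: it carries the oxygen by a double bond and has a second double bond to C2. C9 bears the ethyl ester group and is joined by a double bond to C4, and a single bond links C4 to C2. C7, C4 and C2 each carry one hydrogen.

As drawn, from left to right, this step is a six-electron ring closure of a dienylketene to a cyclohexa-2,4-dienone.

Which new bond appears? C6-C5 forms, between the ketene carbon and the methylene end. The product `CCOC(=O)[C:9]1=[CH:7][CH2:5][C:6](=O)[CH:2]=[CH:4]1` has a six-membered ring of C9, C7, C5, C6, C2 and C4.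

What becomes of the bonds between these ring atoms? C2-C4 rises to a double bond, and so does C9-C7. C6-C2 drops to a single bond, as do C4-C9 and C7-C5.

What does C6 look like in the product? It is a ring carbonyl carbon, standing between the methylene carbon C5 and C2.

As its zero a barrier has the minimum at the reactant end of the path; every structure stays as optimised in the gas phase; a solvent model changes the energy alone; all barriers rest on electronic energies from B3LYP-D3(BJ)/def2-SVP. This step has a barrier of 5.5 kcal/mol in the gas phase and one of 5.7 kcal/mol in a conductor-like polarizable continuum model of acetonitrile, a shift of +0.2 kcal/mol with the change of medium. With 67 steps of this class counted, a median shift of -0.4 kcal/mol is found, and a span of -0.5 kcal/mol to -0.1 kcal/mol for eight of ten; this step belongs to those counted and lies above that span. Turning to a further step of this class, its barrier in the gas phase less 0.4 kcal/mol stands for the one in the conductor-like model of acetonitrile, plus or minus 0.3 kcal/mol, the span's greatest distance from the median; what the margin covers is the shift's spread among the counted steps, not a model's error; with 0.3 kcal/mol of margin on 0.4 kcal/mol, eight cases of ten share the sign of the shift, while its size runs from -0.5 kcal/mol to -0.1 kcal/mol. For the step at hand, 5.5 kcal/mol less 0.4 kcal/mol gives 5.1 kcal/mol, beside 5.7 kcal/mol computed in the conductor-like model of acetonitrile, a distance of 0.6 kcal/mol, outside the margin; without the 0.4 kcal/mol of the rule the gap is 0.2 kcal/mol, the smaller of the two: here the 0.4 kcal/mol takes the estimate further off.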